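`C[C:8](C)=[CH:6]O.N[CH:3]=[O:4]`

A hydroxyl group sits on C6 and two methyl groups sit on C8, the two ends of a carbon-carbon double bond, while an amino group sits on C3, the carbon of a carbon-oxygen double bond: `C[C:8](C)=[CH:6]O.N[CH:3]=[O:4]>>C[C:8]1(C)[C@@H:3](N)[O:4][C@@H:6]1O`. In this step a carbon-carbon bond forms, a carbon-oxygen bond forms, a carbon-carbon double bond becomes a single bond and a carbon-oxygen double bond becomes a single bond; the steps of its class, steps that start from two molecules, taken from a public data set and computed anew, all share this pattern of bonds between the same elements. Membership goes by the changing bonds and by which of them share an atom, not by what else the molecules bear; the largest member has 10 non-hydrogen atoms. One molecule is an enol: C6 carries one hydrogen besides its hydroxyl group, and C8 carries no hydrogen. The other is formamide, whose carbon C3 carries one hydrogen besides the amino group and whose oxygen O4 is bonded to C3 alone. C8-C3 forms between the dimethyl-substituted carbon of the enol and the carbonyl carbon of formamide. C6-O4 forms between the hydroxyl-bearing carbon and the carbonyl oxygen. C8-C6 drops to a single bond, and C3-O4 drops to a single bond. At the saddle point the reacting atoms form a ring of four atoms. The product is an oxetane, with a new four-membered ring holding one oxygen. In it C8 has four carbon neighbours, C3 bears the amino group and O4, C6 bears the hydroxyl group and O4, and C3 and C6 are drawn as stereocentres. The geometries come from B3LYP-D3(BJ)/def2-SVP; the barriers, electronic energies in the gas phase, count from the separated molecules. 47.3 kcal/mol at B3LYP-D3(BJ)/def2-SVP, 48.9 kcal/mol at ωB97M-V/def2-TZVP: this step's barrier moves by +1.6 kcal/mol between the two. Over 193 steps of the class, computed alike, that change has a median of +1.0 kcal/mol; its middle eight tenths run from -0.5 kcal/mol to +3.1 kcal/mol: this step lies inside that span. The class's median move, +1.0 kcal/mol, is smaller than the allowance, so it is the allowance that counts; take the barrier at B3LYP-D3(BJ)/def2-SVP of a next step computed alike and add the median of its class; the barrier at ωB97M-V/def2-TZVP should lie within 2.1 kcal/mol of that: it held in eight of ten or more of these steps. Left as it stands, this step's 47.3 kcal/mol at B3LYP-D3(BJ)/def2-SVP lies 1.6 kcal/mol from its barrier at ωB97M-V/def2-TZVP; adding the median gives 48.3 kcal/mol and leaves 0.6 kcal/mol: within the allowance. This step is one of the 193 steps counted.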